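What happens at silicon in this step: `C[SiH:9](C)[CH2:1]/[CH:7]=[CH:8]/[N+](=O)[O-]>>C[SiH:9](C)[C@H:8]([N+](=O)[O-])[CH:7]=[CH2:1]`?

Let's start with the drawing. On the left, Si9 carries two methyl groups and a hydrogen, and its remaining bond goes to C1, a methylene carbon. C1 is joined to C7, and C7 is double-bonded to C8, which bears the nitro group. On the right, Si9 sits on C8 beside the nitro group, and the double bond lies between C7 and C1.

The step drawn here, read from left to right, is a 1,3-silyl shift of an allylsilane.

So two bonds at silicon must change: Si9-C8 forms and Si9-C1 breaks. In the same step, C1-C7 rises to a double bond and C7-C8 drops to a single bond. That leaves several questions open. Does Si9 let go of C1 before it binds C8? Does an intermediate lie on the way? How high is the climb?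

Look at the saddle point between the two ends. The optimised structure has Si9-C8 at 2.43 Å and Si9-C1 at 2.51 Å at the transition state. For scale, the path joins Si9-C1 at 1.92 Å at the reactant end of the path and Si9-C8 at 1.94 Å at the product end of the path.

Next, how far has each bond come? Here the charges are IAO charges and the bond orders are of Wiberg's kind, in the IAO basis, at B3LYP-D3(BJ)/def2-SVP. The saddle point carries an Si9-C8 bond order of 0.19 at the transition state and an Si9-C1 bond order of 0.19. Si9-C8 has made 22% of its change in bond order, while Si9-C1 has made 80% of its change in bond order. So what is the sequence? Along the path Si9-C1 changes before Si9-C8.

In the carbon chain, the same structure carries a C1-C7 bond order of 1.44 at the transition state and a C7-C8 bond order of 1.18.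

And the charge on C8, where Si9 arrives? That atom carries -0.14 e on C8 at the reactant end of the path and -0.27 e on C8 at the transition state.

Now place the saddle point on the whole path. On average the two forming and breaking bonds stand at 51% of their change in bond order, and this is a central transition state. As for an intermediate, the path runs in one stage.

That brings us to the climb. Throughout, energies are given in free energy (low modes after Grimme, 1 M) at ωB97M-V/def2-TZVP//B3LYP-D3(BJ)/def2-SVP in the gas phase, unless something else is named, and a barrier is counted from the minimum at the reactant end of the path. The calculation gives a barrier of 42.4 kcal/mol in free energy (low modes after Grimme, 1 M) above the minimum at the reactant end of the path at ωB97M-V/def2-TZVP//B3LYP-D3(BJ)/def2-SVP in the gas phase.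

And where does the step end? The computed balance is a reaction energy in free energy (low modes after Grimme, 1 M) between the minima at the two ends of the path at ωB97M-V/def2-TZVP//B3LYP-D3(BJ)/def2-SVP in the gas phase that comes to 1.8 kcal/mol.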